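Which bonds change when the two molecules of `C[C:6](C)=[S+:4][O-:7].C[C:1]#[C:5]C1OCCO1>>C[C:6]1(C)[S:4][O:7][C:5](C2OCCO2)=[C:1]1C` join, and what reaction energy belongs to the step?

The ring of atoms in which the bonds change runs C6, S4, O7, C5, C1 and closes back at C6, five atoms in all. The step drawn here, read from left to right, is a 1,3-dipolar cycloaddition of a sulfine (a thiocarbonyl oxide) to an alkyne. On the left stand two molecules. The sulfine `C[C:6](C)=[S+:4][O-:7]` carries two methyl groups on C6; C6-S4 is drawn double, S4 bears the positive formal charge and O7 the negative one. The alkyne `C[C:1]#[C:5]C1OCCO1` has its triple bond between C1 and C5; C1 carries a methyl group and C5 a dioxolane ring, attached through the carbon between that ring's two oxygens. On the right stands one molecule, `C[C:1]1=[C:5](C2OCCO2)[O:7][S:4][C:6]1(C)C`, a neutral ring with sulfur and oxygen bonded to each other. Two bonds form: C6-C1 joins the sulfine's carbon to the alkyne carbon with the methyl group, and O7-C5 joins the sulfine's oxygen to the alkyne carbon with the dioxolane ring. C6-S4 drops to a single bond. C1-C5, triple on the left, is a double bond on the right. The formal charges on S4 and O7 are gone from the drawing.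

Each reaction energy is the difference between the separate, relaxed molecules of the two sides: what the product side has, less what the reactant side has; throughout this class two molecules become one; a single level serves throughout, B3LYP-D3(BJ)/def2-SVP in the gas phase, for geometries and harmonic frequencies too. The correction of this step is +4.2 kcal/mol: its reaction energy is -58.4 kcal/mol in electronic energy and -54.2 kcal/mol with zero-point energy. Zero-point energy is what vibrations hold even at absolute zero; where two molecules join, part of their translation and rotation turns into new vibrations, which add to the product side's zero-point energy. Leaving the class aside and counting all 22,029 computed steps in which two molecules become one, none larger than 28 non-hydrogen atoms, the corrections centre on a median of +4.5 kcal/mol, with four in five between +3.4 kcal/mol and +5.6 kcal/mol; so a step of no known class is estimated by its electronic reaction energy plus 4.5 kcal/mol, with 1.1 kcal/mol as the margin. That margin comes from the classes counted, most of them cycloadditions, and holds less often outside them. For the 679 steps counted in this class alone the correction has a median of +4.3 kcal/mol and spans +3.8 kcal/mol to +4.8 kcal/mol in four cases of five; the step told here stands inside that range. The reaction energy with zero-point energy of a further step of this class is estimated by its electronic reaction energy plus 4.3 kcal/mol, the margin being 0.5 kcal/mol, as far as that range reaches from the median; both margins are on the correction between the two kinds of energy, neither on the level's own error. On this step, by the count of molecules alone, -58.4 kcal/mol plus 4.5 kcal/mol gives -53.9 kcal/mol, 0.3 kcal/mol from the computed -54.2 kcal/mol: inside the count's margin of 1.1 kcal/mol. The class's rule on this step: -58.4 kcal/mol plus 4.3 kcal/mol gives -54.1 kcal/mol, 0.1 kcal/mol from the computed -54.2 kcal/mol, inside the class's margin of 0.5 kcal/mol; of the two the class's rule lands nearer. Oxidised sulfur needs a larger basis than def2-SVP. With the geometries unchanged, a better level, ωB97M-V/def2-TZVP, gives this step an electronic reaction energy of -47.3 kcal/mol.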